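Which groups sit on or next to the reacting atoms of `COC(=O)[C:4](C#N)=[N+:5]=[N-:1].C/[N:2]=[CH:7]/CC(F)F>>COC(=O)[C@:4]1(C#N)[N:5]=[N:1][N:2](C)[C@@H:7]1CC(F)F`? The step drawn here, read from left to right, is a 1,3-dipolar cycloaddition of a diazo compound to an imine.

What does the diazo compound bring? Its carbon C4 carries two groups, a methyl ester joined through its carbonyl carbon and a cyano group, and it holds no hydrogen. C4 is double-bonded to N5, which bears a formal positive charge, and N5 is double-bonded to the terminal N1, which bears a formal negative charge.

What does the imine bring? N2 carries a methyl group and is double-bonded to C7. C7 carries one hydrogen and a two-carbon chain: a methylene carbon, then a carbon that bears two fluorine atoms and one hydrogen.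

Which atoms meet? Two bonds form. C4-C7 joins the diazo carbon to the imine carbon, and N1-N2 joins the terminal nitrogen to the imine nitrogen. No bond breaks.

Which bonds change order as drawn? C4-N5 drops to a single bond. C7-N2 drops to a single bond. N5-N1 is drawn as a double bond on both sides of the arrow.

What shape do the reacting atoms take at the saddle point? C4, N5, N1, N2 and C7 form a ring of five atoms there, and the ester carbonyl group is s-cis to the C4-N5 bond.

What is new in the product? It holds a ring of five atoms, closed by the two new bonds. C4 keeps its ester and cyano groups and C7 its hydrogen and chain, each now a stereocentre with a configuration drawn. N2 keeps its methyl group, and the formal charges on N5 and N1 are gone.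

B3LYP-D3(BJ)/def2-SVP, gas phase, for energies, geometries and harmonic frequencies alike; in this class two molecules meet at the saddle point, and both barriers count from the separated molecules. The energy that vibrations keep at absolute zero, the zero-point energy, differs between starting point and saddle point: that difference is added. In electronic energy 20.4 kcal/mol, with zero-point energy 21.6 kcal/mol: this reaction's correction comes to +1.2 kcal/mol. Over 54 counted reactions of the class: a median of +1.7 kcal/mol, +1.2 kcal/mol to +2.1 kcal/mol for four in five. For a further reaction of the class: its electronic barrier plus 1.7 kcal/mol, margin 0.5 kcal/mol: enough in at least four of five counted reactions. Here: 20.4 kcal/mol plus 1.7 kcal/mol makes 22.1 kcal/mol, against 21.6 kcal/mol computed: 0.5 kcal/mol apart, inside the margin.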